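`C[c:2]1[n:10][n:9][cH:6][n:4][n:1]1.CCO[C:11](C)=[CH2:7]>>CCO[C@@:11]1(C)[C@@:2]2(C)[N:10]=[N:9][C@H:6]([N:4]=[N:1]2)[CH2:7]1`

`C[c:2]1[n:10][n:9][cH:6][n:4][n:1]1.C[C:11](C)=[CH2:7]>>C[C@:2]12[N:10]=[N:9][C@H:6]([N:4]=[N:1]1)[CH2:7][C:11]2(C)C`

As drawn, from left to right, either reaction is a Diels-Alder reaction of an azine with an alkene or allene.

One group separates the two structures: the ethoxy member carries an ethoxy group where the methyl member carries a methyl group. The azine is common to both, a six-membered ring of four nitrogen atoms and two carbon atoms. Its atoms run in the order C2, N10, N9, C6, N4, N1, with a methyl substituent on C2 and a hydrogen on C6. The alkene has the double bond C11-C7, and C7 is a methylene end. C11 bears one methyl group and the varied group: an ethoxy group, joined through its oxygen, in the ethoxy member, and a second methyl group in the methyl member. Two bonds form in each reaction, C2-C11 and C6-C7, and no bond breaks as drawn. C11-C7 drops to a single bond, N1-N4 and N10-N9 rise to double bonds, and C2-N1, N4-C6, C2-N10 and N9-C6 drop to single bonds. The varied group sits directly on C11, an atom that gains a bond. Each product is bicyclic: the bridgeheads C2 and C6 are linked by three two-atom bridges, N1-N4, N10-N9 and C11-C7.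

No lower barrier is named where the two lie within 1.0 kcal/mol; each structure is the one optimised in the gas phase, with the solvent model added by a single-point calculation; electronic energy and the level B3LYP-D3(BJ)/def2-SVP apply to every barrier here; for either member a barrier is the height above the separated molecules.

In the gas phase the calculation gives 8.6 kcal/mol for the ethoxy member and 10.6 kcal/mol for the methyl member; between the two lies a gap of 2.0 kcal/mol, the ethoxy member being the lower.

The barriers in a conductor-like polarizable continuum model of acetonitrile are 6.8 kcal/mol for the ethoxy member and 9.4 kcal/mol for the methyl member; the gap is 2.6 kcal/mol, and the lower barrier is the ethoxy member's.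

Between the gas phase and the conductor-like model of acetonitrile the two barriers move by -1.8 kcal/mol (the ethoxy member) and -1.2 kcal/mol (the methyl member): the gap (the methyl member's barrier less the ethoxy member's) goes from +2.0 kcal/mol to +2.6 kcal/mol and so moves by 0.6 kcal/mol.

For the 406 pairs counted in this class, which 314 reactions make up, 1.1 kcal/mol is the median size of a barrier's move and 0.7 kcal/mol that of a gap's; eight of ten gaps move by 1.4 kcal/mol or less; 254 of the pairs have a gap that is called in the gas phase: in the conductor-like model of acetonitrile the order is kept in 192 of these, turned round in 5 and too close to call in 57; the count takes in this pair too.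

As for a further pair of this class, the estimate of the gap in the conductor-like model of acetonitrile is the gap in the gas phase, to within 1.4 kcal/mol in eight cases of ten; against a gap's 0.7 kcal/mol, a barrier's own median move is 1.1 kcal/mol: more, but not twice as much; these numbers leave aside how near the continuum model comes to the truth.

This pair's gap moves by 0.6 kcal/mol, within the allowance of 1.4 kcal/mol; the pair's order holds: the ethoxy member has the lower barrier in the gas phase and in the conductor-like model of acetonitrile.

How often such an estimate holds was counted on some computed cases of the class; for further cases it may hold less often.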